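`Fc1c(F)c(F)c([C:2]#[N+:1][S-:9])c(F)c1F.C[C:3]#[C:6]C=O`

In the first reactant, C2 carries a pentafluorophenyl ring and is joined by a triple bond to N1, which bears a formal positive charge; S9, attached to N1, bears a formal negative charge. In the second reactant, C3 and C6 are joined by a triple bond, with a methyl group on C3 and a formyl group on C6. The reaction as drawn is `Fc1c(F)c(F)c([C:2]#[N+:1][S-:9])c(F)c1F.C[C:3]#[C:6]C=O>>C[c:3]1[c:2](-c2c(F)c(F)c(F)c(F)c2F)[n:1][s:9][c:6]1C=O`. The step drawn here, read from left to right, is a 1,3-dipolar cycloaddition of a nitrile sulfide to an alkyne. Two bonds form, C2-C3 and S9-C6. The product `Cc1c(-c2c(F)c(F)c(F)c(F)c2F)nsc1C=O` contains a five-membered ring in which sulfur and nitrogen are neighbours.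

How high is the saddle point between these two ends? And when a barrier is quoted for this step, which number is meant, and how far apart do the candidates lie? To start with a definite convention, the level is ωB97M-V/def2-TZVP//B3LYP-D3(BJ)/def2-SVP in the gas phase and the energies are given in electronic energy, unless something else is named; a barrier is counted from the separated molecules. The calculation finds for this step a barrier in electronic energy above the separated molecules at ωB97M-V/def2-TZVP//B3LYP-D3(BJ)/def2-SVP in the gas phase that comes to 9.0 kcal/mol.

Taking in the vibrations at their zero point, the step has a barrier in electronic energy with zero-point energy above the separated molecules at ωB97M-V/def2-TZVP//B3LYP-D3(BJ)/def2-SVP in the gas phase that comes to 10.0 kcal/mol. The next kind of energy brings a barrier in enthalpy above the separated molecules at ωB97M-V/def2-TZVP//B3LYP-D3(BJ)/def2-SVP in the gas phase that comes to 9.4 kcal/mol. The free energy of activation is the difference in free energy between the saddle point, with its reaction coordinate left out, and the separated molecules in their standard state. In the harmonic treatment, the step has a barrier in free energy (harmonic, 1 atm) above the separated molecules at ωB97M-V/def2-TZVP//B3LYP-D3(BJ)/def2-SVP in the gas phase that comes to 23.6 kcal/mol. Treating the low modes after Grimme gives a barrier in free energy (low modes after Grimme, 1 atm) above the separated molecules at ωB97M-V/def2-TZVP//B3LYP-D3(BJ)/def2-SVP in the gas phase that comes to 23.8 kcal/mol. The change of standard state appears in a barrier in free energy (harmonic, 1 M) above the separated molecules at ωB97M-V/def2-TZVP//B3LYP-D3(BJ)/def2-SVP in the gas phase that comes to 21.7 kcal/mol. With both choices made, the step shows a barrier in free energy (low modes after Grimme, 1 M) above the separated molecules at ωB97M-V/def2-TZVP//B3LYP-D3(BJ)/def2-SVP in the gas phase that comes to 21.9 kcal/mol. Read as a shift on the geometry's own level, going from electronic energy to free energy (harmonic, 1 atm) at B3LYP-D3(BJ)/def2-SVP in the gas phase raises the barrier, counted from the separated molecules, by 14.6 kcal/mol.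

The geometries now stay fixed while the electronic method and basis set change. Set side by side, the barrier in electronic energy above the separated molecules in the gas phase, always with the saddle point and the minima on both sides as optimised at B3LYP-D3(BJ)/def2-SVP, comes to 4.9 kcal/mol at B3LYP-D3(BJ)/def2-SVP, 8.2 kcal/mol at B3LYP-D3(BJ)/def2-TZVP, 4.4 kcal/mol at PBE0-D3(BJ)/def2-SVP, 7.4 kcal/mol at PBE0-D3(BJ)/def2-TZVP and 9.0 kcal/mol at ωB97M-V/def2-TZVP. Taken against the geometry's own level, going from B3LYP-D3(BJ)/def2-SVP to B3LYP-D3(BJ)/def2-TZVP//B3LYP-D3(BJ)/def2-SVP, in electronic energy in the gas phase, raises the barrier, counted from the separated molecules, by 3.3 kcal/mol. In the same comparison, going from B3LYP-D3(BJ)/def2-SVP to PBE0-D3(BJ)/def2-SVP//B3LYP-D3(BJ)/def2-SVP, in electronic energy in the gas phase, moves the barrier, counted from the separated molecules, by 0.5 kcal/mol, which counts as about the same. For the last of these pairings, going from B3LYP-D3(BJ)/def2-SVP to PBE0-D3(BJ)/def2-TZVP//B3LYP-D3(BJ)/def2-SVP, in electronic energy in the gas phase, raises the barrier, counted from the separated molecules, by 2.5 kcal/mol.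

Two continuum solvents remain, each in two models. For the first solvent, going from the gas phase to a conductor-like polarizable continuum model of acetonitrile at B3LYP-D3(BJ)/def2-SVP, in electronic energy, raises the barrier, counted from the separated molecules, by 1.9 kcal/mol. The second model of that solvent has it that going from the gas phase to the SMD (solvation model based on density) continuum model of acetonitrile at B3LYP-D3(BJ)/def2-SVP, in electronic energy, raises the barrier, counted from the separated molecules, by 2.9 kcal/mol. For the other solvent, going from the gas phase to a conductor-like polarizable continuum model of toluene at B3LYP-D3(BJ)/def2-SVP, in electronic energy, raises the barrier, counted from the separated molecules, by 1.1 kcal/mol. Its second model completes the set: going from the gas phase to the SMD (solvation model based on density) continuum model of toluene at B3LYP-D3(BJ)/def2-SVP, in electronic energy, raises the barrier, counted from the separated molecules, by 2.9 kcal/mol.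

The step leads to the ring product. The step shows a reaction energy of -88.8 kcal/mol in electronic energy between the minima at the two ends of the path at ωB97M-V/def2-TZVP//B3LYP-D3(BJ)/def2-SVP in the gas phase. The path also shows a reaction energy of -76.9 kcal/mol in electronic energy between the minima at the two ends of the path at B3LYP-D3(BJ)/def2-SVP in the gas phase.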